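Which bonds between the labelled atoms change in `COC(=O)Oc1cccc([C:5]#[N+:3][S-:1])c1.Cl[C:4]#[CH:2]>>COC(=O)Oc1cccc(-[c:5]2[n:3][s:1][c:4](Cl)[cH:2]2)c1`, how high is the barrier of this step, and what is to be allowed for on a next step of its class?

As drawn, from left to right, this step is a 1,3-dipolar cycloaddition of a nitrile sulfide to an alkyne.

Two bonds have to be made, C5-C2 and S1-C4, and no bond breaks outright. Two other bonds stay in place and change in order as drawn: C5-N3 is a triple bond on the left and a ring bond of the product on the right, and C2-C4 is a triple bond on the left and a ring bond of the product on the right.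

The nitrile sulfide `COC(=O)Oc1cccc([C:5]#[N+:3][S-:1])c1` carries its reacting chain on a benzene ring. C5 is bonded to a ring carbon and to N3, and N3 is bonded to S1, with a formal positive charge on N3 and a formal negative charge on S1. S1 is the terminal atom of the chain and bears no other substituent. Meta to C5 on the same benzene ring stands an oxygen that carries the methyl carbonate group, and none of its bonds changes in this step.

The alkyne `[CH:2]#[C:4]Cl` has two reacting atoms: C4 bears chlorine and C2 bears hydrogen. As drawn, C5 meets the hydrogen-bearing C2, and S1 meets the chlorine-bearing C4.

The product is an isothiazole, with a new five-membered ring of S1, C4, C2, C5 and N3. Chlorine stands on C4, hydrogen on C2 and the substituted benzene ring on C5.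

On geometries from B3LYP-D3(BJ)/def2-SVP throughout: electronic energies in the gas phase, with barriers from the separated molecules.

This step's barrier reads 14.4 kcal/mol at B3LYP/def2-SVP and 7.4 kcal/mol at B3LYP-D3(BJ)/def2-SVP, a move by -7.0 kcal/mol.

Over 298 steps of the class, computed alike, that change has a median of -8.1 kcal/mol; its middle eight tenths run from -10.0 kcal/mol to -6.1 kcal/mol: this step lies inside that span.

A next step of this class computed alike: its barrier at B3LYP/def2-SVP plus the class's median, give or take 2.0 kcal/mol, is what to expect at B3LYP-D3(BJ)/def2-SVP: it held in eight of ten or more of these steps.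

This step's own sum, 6.3 kcal/mol, misses its barrier at B3LYP-D3(BJ)/def2-SVP by 1.1 kcal/mol: within the allowance.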